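`CC(=O)/[CH:2]=[N+:7](/C)[O-:5].[CH2:6]=[CH2:4]`

Before any number is quoted for this step, it pays to ask what exactly is being counted. The bonds change in a ring of five atoms at the transition state: C2, N7 and O5 of `CC(=O)/[CH:2]=[N+:7](/C)[O-:5]`, and C4 and C6 of `[CH2:6]=[CH2:4]`. C2-C6 forms and O5-C4 forms, which closes the ring of `CC(=O)[C@H:2]1[N:7](C)[O:5][CH2:4][CH2:6]1`. C2-N7 drops to a single bond, and C6-C4 drops to a single bond as well. How high is the saddle point of this step, in which kind of energy, and from which starting point?

A convention has to be fixed at this point: energies are given in electronic energy at ωB97M-V/def2-TZVP//B3LYP-D3(BJ)/def2-SVP in the gas phase, unless something else is named, and a barrier is counted from the separated molecules. On that footing the computed result is a barrier of 12.3 kcal/mol in electronic energy above the separated molecules at ωB97M-V/def2-TZVP//B3LYP-D3(BJ)/def2-SVP in the gas phase.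

What does the vibrating molecule add to the bare electronic number? With the zero-point term included the calculation finds a barrier of 14.1 kcal/mol in electronic energy with zero-point energy above the separated molecules at ωB97M-V/def2-TZVP//B3LYP-D3(BJ)/def2-SVP in the gas phase. The enthalpy of activation is the difference in heat content between the transition state and the starting point, thermal terms included. For this step it comes out as a barrier of 13.1 kcal/mol in enthalpy above the separated molecules at ωB97M-V/def2-TZVP//B3LYP-D3(BJ)/def2-SVP in the gas phase.

What happens once the count is made in free energy? The harmonic treatment yields a barrier of 25.5 kcal/mol in free energy (harmonic, 1 atm) above the separated molecules at ωB97M-V/def2-TZVP//B3LYP-D3(BJ)/def2-SVP in the gas phase. Does the handling of the low modes matter here? Treated after Grimme, the same saddle point stands at a barrier of 25.6 kcal/mol in free energy (low modes after Grimme, 1 atm) above the separated molecules at ωB97M-V/def2-TZVP//B3LYP-D3(BJ)/def2-SVP in the gas phase. And which standard state is meant? Moving to the other one leaves a barrier of 23.7 kcal/mol in free energy (low modes after Grimme, 1 M) above the separated molecules at ωB97M-V/def2-TZVP//B3LYP-D3(BJ)/def2-SVP in the gas phase.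

The remaining question is the starting point of the count. The two partners form a complex on the way to the saddle point, and that complex is a zero of its own. Counted from it, the climb is a barrier of 15.8 kcal/mol in electronic energy above the complex of the two partners at ωB97M-V/def2-TZVP//B3LYP-D3(BJ)/def2-SVP in the gas phase. In free energy from that same complex, the optimised structures lead to a barrier of 19.0 kcal/mol in free energy (low modes after Grimme, 1 atm) above the complex of the two partners at ωB97M-V/def2-TZVP//B3LYP-D3(BJ)/def2-SVP in the gas phase. How far apart do the two zeros lie at the level of the geometries? There, counted from the complex of the two partners the barrier in electronic energy at B3LYP-D3(BJ)/def2-SVP in the gas phase is 4.7 kcal/mol higher than counted from the separated molecules. One caution: in a basis of this size each partner borrows the other's basis functions once the two are close, which lowers the complex and the transition state by a few kcal/mol against the separated molecules (basis-set superposition).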